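Let us start with what stands on the board, `O=C[C:5]1([CH:7]=[O:4])C[CH2:3]1>>O=C[C:5]1=[CH:7][O:4][CH2:3]C1`. On the reactant side we have a three-membered carbon ring, and one ring carbon carries two aldehyde groups. On the product side we have a five-membered ring with one oxygen in it and one aldehyde group left outside. As drawn, C3-O4 forms and C5-C3 breaks.

In the order reactant end of the path, transition state, product end, the bonds that change have these Wiberg orders (IAO basis, at B3LYP-D3(BJ)/def2-SVP): C3-O4 0.03, 0.20, 0.91; C5-C3 0.86, 0.34, 0.01; C5-C7 1.02, 1.24, 1.64; C7-O4 1.89, 1.66, 1.15.

C5-C3 is a ring bond from the carbon with the two aldehyde groups to a methylene carbon, and C3-O4 joins that methylene carbon to an aldehyde oxygen; among the bonds that form or break the one furthest along at the transition state is C5-C3, which breaks, at 61% of its change in bond order; the one least far along is C3-O4, which forms, at 20%.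

A synchronicity of 1 would mean that the bonds that form or break (C3-O4 and C5-C3) have all gone through the same share of their change in bond order at the transition state; it is 0.49, and the bonds that only change their order are not counted in it.

In e, and once more in the order reactant end of the path, transition state, product end, the labelled atoms bear these IAO charges, at B3LYP-D3(BJ)/def2-SVP: C3 -0.22, -0.07, -0.04; C5 -0.11, -0.15, -0.13; C7 0.26, 0.21, 0.10; O4 -0.39, -0.43, -0.31.

C3 is the methylene carbon of the small ring, next to the other methylene carbon, and on the way to the transition state C3 has become more positive by 0.15 e: the largest such shift among the labelled atoms.

Of the whole shift in charge on the labelled atoms about half lies before the transition state.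

Added up over the changing bonds that end at one atom, the Wiberg orders at the reactant end of the path, at the transition state and at the product end come to: C3 (C3-O4 and C5-C3): 0.89, 0.54, 0.92, lowest at the transition state.

For this passage of the methylene carbon from ring carbon to aldehyde oxygen, through a ring of four reacting atoms at the transition state, the calculation gives a barrier in electronic energy above the minimum at the reactant end of the path at ωB97M-V/def2-TZVP//B3LYP-D3(BJ)/def2-SVP in the gas phase that comes to 46.9 kcal/mol.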